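For the step `C[B:6](C)[CH2:8]/[CH:7]=[CH:9]\c1ccc(Br)cc1>>C[B:6](C)[C@@H:9](c1ccc(Br)cc1)[CH:7]=[CH2:8]`, how far along its path does the saddle point lie, and how does that stand among the steps of its class?

The bond to be made is B6-C9, and the bond to be broken is B6-C8. Both bonds tie the same boron atom, B6, to an end of the three-carbon chain C8, C7, C9. The step drawn here, read from left to right, is a 1,3-borotropic shift of an allylboron compound.

In the reactant, B6 is bonded to two methyl groups and to the methylene carbon C8. C8 is joined by a single bond to C7, and C7 is joined by a double bond to C9. C7 and C9 each carry one hydrogen, and C9 also carries a phenyl ring with a bromine atom para to the point of attachment. The double bond of the reactant therefore stands directly next to that ring, and B6 stands at the other end of the chain.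

In the product, B6 is bonded to the same two methyl groups and to C9. C9 carries B6, the ring, one hydrogen and C7, which makes four different groups, and it is drawn with a defined configuration. C8 has become a terminal methylene end, double-bonded to C7.

Read from left to right, B6-C9 forms and B6-C8 breaks. C8-C7 rises to a double bond, and C7-C9 drops to a single bond. The two ends of the chain differ as drawn: C8 bears two hydrogens and no ring, while C9 bears one hydrogen and the ring. C7, the middle carbon, bears one hydrogen on both sides of the arrow.

The two methyl groups stay on B6, and the ring and its bromine stay on C9. B6 has three carbon neighbours in both structures, and neither structure bears a formal charge. Reactant and product hold the same atoms: one molecule goes in and one molecule comes out.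

A bond's progress is the share made of its change in Wiberg bond order from end to end of the path; the energies, electronic, in the gas phase, at B3LYP-D3(BJ)/def2-SVP, count from the minimum at the reactant end of the path. 16.1 kcal/mol is the barrier, +4.8 kcal/mol the reaction energy. The saddle point in numbers: B6-C9 1.84 Å (bond order 0.57) and B6-C8 1.88 Å (bond order 0.54). At the saddle point the two forming and breaking bonds have come 53% of their way on the mean; its class, 52 steps computed alike, has a median of 54%, with eight of ten from 51% to 58%: this step lies inside that span. Halved at the median of their reaction energies, +5.4 kcal/mol, these steps show a median of 53% at the saddle points of the less uphill half and of 54% in the other half: within a point of each other: in this class the two halves do not part; this step is of the less uphill half. Three classes computed alike, in the order of their median reaction energies, each with that median and with the median of how far the bonds have come at its saddle points: a 1,3-dipolar cycloaddition of an azomethine ylide to an alkyne, 123 steps: -67.2 kcal/mol, 21%; a four-electron ring opening of a 2H-oxete, 210 steps: -27.6 kcal/mol, 48%; this step's class, 52 steps: +5.4 kcal/mol, 54%. Within 4 points of the median of this step's class: there lie eight of ten or more of its steps, and so much a next step of the class has to allow for.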